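The forecaster's opening thought on seeing `C1[C@@H]2NC[C@@H]2CCN1c1cn[c:5]([Cl:2])c(c1)Cl.n1[n-:9]ccc1>>n1[n:9](-[c:5]2ncc(N3CC[C@H]4CN[C@H]4C3)cc2Cl)ccc1.[Cl-:2]` was that the ring nitrogen next to C5 would be the main activator, able to take up negative charge directly. The step is an attack by an anion at a halogen-bearing aromatic carbon. In the substrate, C5 bears Cl2 and is bonded to the ring nitrogen, and a second chlorine stands on the other ring carbon beside C5. The pyrazolide carries its formal negative charge on N9. Two bonds change: C5-N9 forms and C5-Cl2 breaks.

The forecaster reasoned that the neighbouring ring chlorine would help further through its inductive pull. The forecaster judged that the bicyclic amino group para to C5 would donate its nitrogen lone pair into the ring and noticeably raise the barrier. The forecaster thought the pyrazolide would be a mild nucleophile with its charge spread over two nitrogens. It reasoned that a bare anion would still gain much from delocalizing charge into the ring. The forecaster assumed that the two partners would be well bound before reaction and that part of this binding would have to be given up at the transition state. The forecaster inferred a value for the barrier from these opposing effects. The forecaster argued that the carbon-nitrogen bond would have to be substantially formed before chloride left. It expected C5-N9 to stay clearly longer than a finished bond and C5-Cl2 to be stretched beyond a normal length.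

Geometries and energies were obtained with a neural network potential named OrbMol v2. The scale is gas-phase free energy (Grimme's treatment of low modes, 298 K, 1 atm), from the complex of the two partners, if nothing else is said. The barrier is the first question. For the step as drawn, the calculation arrives at a barrier that comes to 23.0 kcal/mol. The blind guess of 16.0 kcal/mol for the barrier lay 7.0 kcal/mol too low. Overall the step shows a reaction energy of -28.2 kcal/mol between the minima at either end, where the products stay together as one complex. One initial conformer lies behind the barrier.

How far have the two bonds changed at the saddle point? The charges and the Wiberg bond orders are from GFN2-xTB. The saddle point carries a bond order of 0.40 for C5-N9 in the transition state, beside a bond order of 0.90 for C5-Cl2. For the carbon-nitrogen bond the calculation gives C5-N9 of length 1.43 Å at the path's end, and the saddle point shows C5-N9 at 1.96 Å at the saddle point. The forecast of 1.82 Å for C5-N9 turned out 0.14 Å too short. The carbon-chlorine bond measures C5-Cl2 at 1.75 Å at the reactant end of the path, and the computed saddle point has a C5-Cl2 length of 1.79 Å at the saddle point. The guess of 2.08 Å for C5-Cl2 turned out 0.29 Å too long. The potential imitates ωB97M-V in def2-TZVPD. One shift fitted to DFT on steps of this kind lowered the energy of the saddle point by three tenths of a kcal/mol.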